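`C/[C:4](N)=[N:3]/C[C:6](O)=[O:1]`

The bonds change within a ring of four reacting atoms at the saddle point: O1, C6, N3 and C4. In the reactant `C/[C:4](N)=[N:3]/C[C:6](O)=[O:1]` these atoms lie along one chain. C4 carries a methyl group and an amino group and is drawn with a double bond to N3. N3 is joined through a methylene group to C6, the carbon of the carboxylic acid group, which holds a hydroxyl group and the doubly bonded O1. The product `C[C@@:4]1(N)[O:1][C@:6]2(O)C[N:3]21` is bicyclic. C6-N3 forms, and with the methylene carbon this bond closes a three-membered ring. C4-O1 forms as the second new bond. C6-O1 drops to a single bond, and C4-N3 drops to a single bond as well. The whole change is written `C/[C:4](N)=[N:3]/C[C:6](O)=[O:1]>>C[C@@:4]1(N)[O:1][C@:6]2(O)C[N:3]21`. The drawn product thus holds a four-membered ring of one oxygen, one nitrogen and two carbons, fused along the carbon-nitrogen edge to the three-membered ring.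

Two double bonds are given up and two single bonds are made. How high is the saddle point above the open chain, and how high does the bicyclic product lie? How does each answer depend on the level at which the energy is evaluated? The saddle point and the minima on both sides were optimised at B3LYP-D3(BJ)/def2-SVP, and every other level is a single point on those structures. For what comes next, energies are given in electronic energy at B3LYP-D3(BJ)/def2-SVP in the gas phase, unless something else is named, and a barrier is counted from the minimum at the reactant end of the path.

At the geometry's own level the climb comes out as a 66.8 kcal/mol barrier in electronic energy above the minimum at the reactant end of the path at B3LYP-D3(BJ)/def2-SVP in the gas phase. The energy of the product is answered by a 59.2 kcal/mol reaction energy in electronic energy between the minima at the two ends of the path at B3LYP-D3(BJ)/def2-SVP in the gas phase.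

The nearest level by name keeps the basis set. The single points there yield a 67.1 kcal/mol barrier in electronic energy above the minimum at the reactant end of the path at B3LYP/def2-SVP//B3LYP-D3(BJ)/def2-SVP in the gas phase. For the shift, set against B3LYP-D3(BJ)/def2-SVP, B3LYP/def2-SVP//B3LYP-D3(BJ)/def2-SVP moves the barrier, counted from the minimum at the reactant end of the path, by 0.2 kcal/mol, which counts as about the same, both in electronic energy in the gas phase. The product end of the path appears as a 59.4 kcal/mol reaction energy in electronic energy between the minima at the two ends of the path at B3LYP/def2-SVP//B3LYP-D3(BJ)/def2-SVP in the gas phase.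

Next come the two levels with the other basis set. One of them returns a 63.5 kcal/mol barrier in electronic energy above the minimum at the reactant end of the path at M06-2X/def2-TZVP//B3LYP-D3(BJ)/def2-SVP in the gas phase. In the comparison, set against B3LYP-D3(BJ)/def2-SVP, M06-2X/def2-TZVP//B3LYP-D3(BJ)/def2-SVP lowers the barrier, counted from the minimum at the reactant end of the path, by 3.4 kcal/mol, both in electronic energy in the gas phase. Its value for the whole step is a 51.5 kcal/mol reaction energy in electronic energy between the minima at the two ends of the path at M06-2X/def2-TZVP//B3LYP-D3(BJ)/def2-SVP in the gas phase.

The remaining level assigns the step a 52.4 kcal/mol reaction energy in electronic energy between the minima at the two ends of the path at ωB97M-V/def2-TZVP//B3LYP-D3(BJ)/def2-SVP in the gas phase. For the saddle point it has a 63.0 kcal/mol barrier in electronic energy above the minimum at the reactant end of the path at ωB97M-V/def2-TZVP//B3LYP-D3(BJ)/def2-SVP in the gas phase. As to the shift, set against B3LYP-D3(BJ)/def2-SVP, ωB97M-V/def2-TZVP//B3LYP-D3(BJ)/def2-SVP lowers the barrier, counted from the minimum at the reactant end of the path, by 3.8 kcal/mol, both in electronic energy in the gas phase.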